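`C=C[C:2]#[N+:8][O-:3].CCS(=O)(=O)[C:9]#[N:5]`

Which bonds have to be made and broken between C2, N5, O3 and C9 in this reaction, `C=C[C:2]#[N+:8][O-:3].CCS(=O)(=O)[C:9]#[N:5]>>C=C[c:2]1[n:8][o:3][c:9](S(=O)(=O)CC)[n:5]1`, and what stands at those atoms?

As drawn, from left to right, this step is a 1,3-dipolar cycloaddition of a nitrile oxide to a nitrile.

Take the two molecules in turn. The nitrile oxide `C=C[C:2]#[N+:8][O-:3]` holds a chain of three atoms, C2, N8 and O3. C2 is joined to N8 by a triple bond, N8 carries a formal positive charge, and O3, joined to N8 by a single bond, carries a formal negative charge. C2 also bears a vinyl group, and none of the bonds of that group stands among those that change. The nitrile `CCS(=O)(=O)[C:9]#[N:5]` has a triple bond between C9 and N5. N5 is the terminal atom and bears nothing else, while C9 bears an ethylsulfonyl group, attached through its sulfur.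

Now the changes. Two new bonds join the ends of the nitrile oxide to the ends of the nitrile: C2-N5 forms, and O3-C9 forms. Note the pairing: the carbon end of the nitrile oxide bonds to the nitrogen of the nitrile, and its oxygen end bonds to the carbon of the nitrile. No bond breaks. With the product drawn in alternating bonds, C2-N8 drops to a double bond, and N5-C9 drops to a double bond as well. N8-O3 is drawn as a single bond on both sides. At the saddle point the reacting atoms form a ring of five atoms.

The product `C=C[c:2]1[n:8][o:3][c:9](S(=O)(=O)CC)[n:5]1` has a new five-membered ring, closed by C2-N5 and O3-C9, and no atom in it carries a formal charge. C2 bears the vinyl group and C9 the ethylsulfonyl group.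

Counted from the separated molecules; in this class two molecules meet at the saddle point; all at B3LYP-D3(BJ)/def2-SVP in the gas phase, the geometries and harmonic frequencies too. Vibrations keep half a quantum each even at absolute zero: the zero-point energy; its change on the way to the saddle point goes into the barrier. The barrier goes from 3.6 kcal/mol in electronic energy to 4.6 kcal/mol with zero-point energy: by +1.0 kcal/mol. In the 56 reactions counted for this class the median correction is +0.7 kcal/mol, four in five from +0.4 kcal/mol to +1.2 kcal/mol. For a further reaction of the class: its electronic barrier plus 0.7 kcal/mol, margin 0.5 kcal/mol: enough in at least four of five counted reactions. Here: 4.3 kcal/mol by the sum, 4.6 kcal/mol by the calculation: 0.3 kcal/mol apart, inside the margin.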